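`COC(=O)[C:2](C#N)=[N+:9]=[N-:4].CC[C:1](C)=[S:7]`

Start with the groups you can read off the board: one reacting carbon, C2, carries a cyano group and a methyl ester, and the other, C1, carries a methyl group and an ethyl group. Here is the whole reaction as drawn: `COC(=O)[C:2](C#N)=[N+:9]=[N-:4].CC[C:1](C)=[S:7]>>CC[C@:1]1(C)[N:4]=[N:9][C@@:2](C#N)(C(=O)OC)[S:7]1`. The step drawn here, read from left to right, is a 1,3-dipolar cycloaddition of a diazo compound to a thiocarbonyl group. What stands on the left side? The diazo compound is `COC(=O)[C:2](C#N)=[N+:9]=[N-:4]`: C2 is double-bonded to N9, N9 carries a formal positive charge, and N4, the terminal nitrogen, carries a formal negative charge. Its partner is `CC[C:1](C)=[S:7]`, in which C1 is double-bonded to S7. And on the right side? You find one neutral molecule, `CC[C@:1]1(C)[N:4]=[N:9][C@@:2](C#N)(C(=O)OC)[S:7]1`, a five-membered ring of C1, N4, N9, C2 and S7, with N9-N4 drawn as a double bond. Which bonds are new? C2-S7 forms and N4-C1 forms. Which bonds are gone? No link between two atoms breaks, but C2-N9 drops to a single bond, and S7-C1 drops to a single bond. What about C1 and C2 in the ring? Each is drawn as a stereocentre with a defined configuration.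

The two levels differ in how the energy is computed, not in the structures: the geometries are those of B3LYP-D3(BJ)/def2-SVP; the comparison is of electronic energies in the gas phase; each reaction energy is taken between the separate, relaxed molecules of the two sides. At B3LYP-D3(BJ)/def2-SVP this step's reaction energy is -19.9 kcal/mol; at ωB97M-V/def2-TZVP it is -24.2 kcal/mol, a shift of -4.3 kcal/mol. Over 71 counted steps of this class, the median shift is -5.2 kcal/mol, with eight of ten between -6.2 kcal/mol and -4.2 kcal/mol; this step is among those counted and lies inside that span. With a further step of this class in hand, the class's rule gives that step's reaction energy at ωB97M-V/def2-TZVP as the one at B3LYP-D3(BJ)/def2-SVP less 5.2 kcal/mol, give or take 1.0 kcal/mol (how far that span reaches from its median); such a margin covers the move from one level to the other and says nothing of the error left at the second. For this step the rule yields -19.9 kcal/mol less 5.2 kcal/mol, that is -25.1 kcal/mol, against -24.2 kcal/mol at ωB97M-V/def2-TZVP, 0.9 kcal/mol away, inside the margin.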